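The bonds to be made in `CCOC(=O)[C:8]#[N+:2][N-:5]C.CS(=O)(=O)[C:3]#[N:9]>>CCOC(=O)[c:8]1[n:2][n:5](C)[c:3](S(C)(=O)=O)[n:9]1` are C8-N9 and N5-C3, and no bond has to break. The step drawn here, read from left to right, is a 1,3-dipolar cycloaddition of a nitrile imine to a cyano group. Partner A is `CCOC(=O)[C:8]#[N+:2][N-:5]C`, which bears N2, N5 and C8, and partner B is `CS(=O)(=O)[C:3]#[N:9]`, which bears C3 and N9. The product is a five-membered ring of C8, N2, N5, C3 and N9, with N2 joined to both C8 and N5. C8 carries the ester group, N5 a methyl group and C3 the methylsulfonyl group. Three of the four atoms that gain a new bond thus carry a group, and N9 carries none.

How long are the two new bonds at the saddle point, where the reacting atoms form a ring of five atoms? The optimised structure has C8-N9 at 2.38 Å and N5-C3 at 2.14 Å at the transition state, and it has a single imaginary frequency of 221i cm-1. The product has C8-N9 measuring 1.37 Å at the product end of the path and N5-C3 measuring 1.36 Å. The bond orders are of Wiberg's kind, in the IAO basis and the charges are IAO charges, at B3LYP-D3(BJ)/def2-SVP. How far has each new bond come, and has one come further than the other? In bond order the pair stands at C8-N9 with a bond order of 0.17 at the transition state and N5-C3 with a bond order of 0.25. The two forming bonds have made 15% of their change in bond order on average. N5-C3 and C8-N9 are about equally far along at the transition state. Three bonds already present in the partners stand at N2-N5 with a bond order of 1.48 at the transition state, C8-N2 with a bond order of 2.07 and N9-C3 with a bond order of 2.64. The transition state is early, and the path has a single stage.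

Which of the two partners gives electrons to the other? Partner A has given up 0.17 e of charge at the transition state, and partner B has taken up 0.17 e of charge at the transition state. The carbon end of partner A has -0.06 e on C8 at the reactant end of the path, then 0.04 e on C8 at the transition state. The nitrogen end of partner B has -0.18 e on N9 at the reactant end of the path, then -0.25 e on N9 at the transition state.

The energies come next. The setting, unless another is named: free energy (harmonic, 1 atm), ωB97M-V/def2-TZVP//B3LYP-D3(BJ)/def2-SVP, the gas phase, with a barrier measured from the complex of the two partners. What does it cost to bend each partner into its new shape? The electronic distortion energy of partner B at B3LYP-D3(BJ)/def2-SVP in the gas phase, 4.0 kcal/mol, is smaller than that of partner A, 10.4 kcal/mol. Next comes an electronic interaction energy of -19.2 kcal/mol between the two distorted partners at the transition state at B3LYP-D3(BJ)/def2-SVP in the gas phase. How high is the barrier of the whole step, and where does the step end? The calculation gives a 10.3 kcal/mol barrier in free energy (harmonic, 1 atm) above the complex of the two partners at ωB97M-V/def2-TZVP//B3LYP-D3(BJ)/def2-SVP in the gas phase. The path ends with a reaction energy of -81.7 kcal/mol in free energy (harmonic, 1 atm) between the minima at the two ends of the path at ωB97M-V/def2-TZVP//B3LYP-D3(BJ)/def2-SVP in the gas phase.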